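Let me start with what is drawn. One reactant is `Br[c:1]1[cH:4][cH:5]o[cH:8]1`, a five-membered ring with oxygen between C5 and C8. Bromine sits on C1, next to C8. The other reactant is `[CH2:2]=[C:6](C)C=O` in one member and `[CH2:2]=[C:6](C)S(C)(=O)=O` in the other. Each is an alkene with a methylene end, C2, and a substituted end, C6. C6 bears a methyl group and the group I vary: formyl or methylsulfonyl. Two bonds form, C5-C2 and C8-C6. The varied group therefore stands on an atom that gains a bond. C2-C6 drops to a single bond, and C4-C1 rises to a double bond. In both members the reacting atoms form a ring of six atoms at the transition state, and the shape is endo.

What should the group do? The forecaster argued that the barrier would hang mainly on how strongly the group on C6 would lower the empty orbital of the alkene. The forecaster reasoned that the formyl group would conjugate directly with the alkene. It thought the methylsulfonyl group would act mainly by induction through its tetrahedral sulfur. It reasoned that this group would also meet more repulsion from the ring. The forecaster expected the formyl member to have the lower barrier. The forecaster guessed a size for the gap as well.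

Now the energies. Unless something else is named, an energy here is an electronic energy at ωB97M-V/def2-TZVP on geometries from B3LYP-D3(BJ)/def2-SVP in the gas phase, and a barrier is counted from the separated molecules. The blind forecast that the formyl member would have the lower barrier does not hold: the barrier in electronic energy above the separated molecules at ωB97M-V/def2-TZVP//B3LYP-D3(BJ)/def2-SVP in the gas phase for the formyl member, 21.2 kcal/mol, is higher than that for the methylsulfonyl member, 18.4 kcal/mol. On the size of the gap, the blind forecast of 3.0 kcal/mol for the gap by which the formyl member would lie below the other, both barriers taken in electronic energy above the separated molecules at ωB97M-V/def2-TZVP//B3LYP-D3(BJ)/def2-SVP in the gas phase, came out 5.8 kcal/mol too large. Going from formyl to methylsulfonyl on C6, the barrier in electronic energy above the separated molecules at ωB97M-V/def2-TZVP//B3LYP-D3(BJ)/def2-SVP in the gas phase of the methylsulfonyl member lies 2.8 kcal/mol below that of the formyl member.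

I turn to the transition states. By bond order is meant the Wiberg bond order in the IAO basis, by charge the IAO charge, at B3LYP-D3(BJ)/def2-SVP. The varied group stands on C6. The bond to ask about now is C8-C6. C8-C6 at the transition state of the formyl member, 2.62 Å, is longer than that bond at the transition state of the methylsulfonyl member, 2.22 Å. Then the other new bond, C5-C2. C5-C2 at the transition state of the methylsulfonyl member, 2.05 Å, is longer than that bond at the transition state of the formyl member, 1.88 Å.

I read the formyl member on its own. C5-C2 at the transition state of the formyl member, 1.88 Å, is shorter than C8-C6, 2.62 Å. C5-C2 is further along than C8-C6 at the transition state of the formyl member. Now the methylsulfonyl member on its own. C5-C2 at the transition state of the methylsulfonyl member, 2.05 Å, is shorter than C8-C6, 2.22 Å. Where on the path do these structures stand? The transition state is central in both members.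

Next I take the charges on the two alkene carbons. The charge on C6 at the transition state of the formyl member, -0.07 e, is more positive than that at the transition state of the methylsulfonyl member, -0.25 e. At the methylene end, the charge on C2 at the transition state of the formyl member, -0.24 e, is more positive than that at the transition state of the methylsulfonyl member, -0.29 e. What about the ring atoms C5 and C8? The two members are about the same in the charge on C5 and the charge on C8, all at the transition state.

Where does the step end? The reaction energy in electronic energy between the separate, relaxed molecules of the two sides at ωB97M-V/def2-TZVP//B3LYP-D3(BJ)/def2-SVP in the gas phase for the methylsulfonyl member, -16.2 kcal/mol, is lower than that for the formyl member, -12.3 kcal/mol.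

And the C5-C2 distance at the transition state, does it go along with the barrier?

In this pair the lower barrier in electronic energy above the separated molecules at ωB97M-V/def2-TZVP//B3LYP-D3(BJ)/def2-SVP in the gas phase goes with the longer C5-C2 distance at the transition state.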